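Which bonds have to be made and broken in `CCC[C@:6]1(C)[CH2:7][O:5][C:9]1=O>>CCC[C:6](C)=[C:9]=O.[CH2:7]=[O:5]`? As drawn, from left to right, this step is a [2+2] cycloreversion of a beta-lactone to a ketene and a carbonyl compound. Look to the left of the arrow and you find one molecule with a four-membered ring, whose members run C6, C7, O5, C9 and back to C6. What does each of these atoms carry? C6 has no hydrogen: it bears a methyl group and a propyl chain, and its two ring bonds go to C7 and C9. Those four different neighbours make C6 a stereocentre, and the drawing marks it as one. C7 is a methylene group between C6 and O5. O5 is the ring oxygen, joined to C7 and C9. C9 is the carbonyl carbon, with a double bond to an oxygen outside the ring and single bonds to O5 and C6.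

Now, what has to change? Two ring bonds break, C6-C7 and O5-C9, and these two share no atom. That cuts the ring into two pairs of atoms, C6 with C9 and C7 with O5, so one molecule becomes two. What becomes of each pair? C6-C9 rises to a double bond, which gives the ketene `CCC[C:6](C)=[C:9]=O`: C9 now bears two double bonds, and C6 bears the methyl group, the propyl chain and its double bond to C9, with the stereocentre gone. C7-O5 rises to a double bond, which gives formaldehyde, `[CH2:7]=[O:5]`, with C7 bearing its two hydrogens. Barriers from the reactant at its lowest located minimum, in electronic energy, in the gas phase, on geometries optimised at B3LYP-D3(BJ)/def2-SVP. At B3LYP/def2-SVP this step's barrier is 61.0 kcal/mol, at B3LYP-D3(BJ)/def2-SVP 59.5 kcal/mol: a move by -1.5 kcal/mol. That move has a median of -0.6 kcal/mol in its class (164 steps computed alike) and runs from -1.1 kcal/mol to 0.0 kcal/mol in eight of ten: this step lies under the lower end of that span. The barrier at B3LYP/def2-SVP with the class's median added came within 0.6 kcal/mol of the barrier at B3LYP-D3(BJ)/def2-SVP in eight of ten or more of these steps: allow for as much on a next step of the class. For this step the sum is 60.4 kcal/mol and the barrier at B3LYP-D3(BJ)/def2-SVP 59.5 kcal/mol: 0.9 kcal/mol apart, outside the allowance; with nothing added the two barriers lie 1.5 kcal/mol apart; this step is itself among the 164 steps counted.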